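`CC(C)(c1cccc(Cl)c1)[S@@H+:8][SiH2-:7]`

What changes in this hydrogen shift from sulfur to silicon when the isobutyl group is replaced by a 3-chlorophenyl group?

Let's start with the bonds to watch, Si7-H8 and S8-H8, drawn here for the 3-chlorophenyl member: `CC(C)(c1cccc(Cl)c1)[S@@H+:8][SiH2-:7]>>CC(C)(c1cccc(Cl)c1)[S:8][SiH3:7]`. Si7-H8 forms and S8-H8 breaks. In the reactant H8 sits on S8, and in the product it sits on Si7. S8 carries a formal positive charge in the reactant and Si7 a formal negative one, and the product carries neither.

The isobutyl member runs through the same named atoms: `CC(C)CC(C)(C)[S@H+:8][SiH2-:7]>>CC(C)CC(C)(C)[S:8][SiH3:7]`. Now put the two drawings next to each other. In both, a carbon is attached to S8, and that carbon carries two methyl groups. Its third group is the one that was changed: 3-chlorophenyl in one member, isobutyl in the other. This group stands on neither reacting atom. It sits next to S8, with that one carbon between them.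

That leaves three questions open. What happens to the barrier? What does each transition state look like? And where does the step end in each member?

Take the barrier to begin with. For the energies, unless something else is named, barriers are counted from the reactant at its lowest located minimum and given in electronic energy, in the gas phase, at ωB97M-V/def2-TZVP//B3LYP-D3(BJ)/def2-SVP. In the calculation, from the isobutyl member to the 3-chlorophenyl member the barrier in electronic energy above the reactant at its lowest located minimum at ωB97M-V/def2-TZVP//B3LYP-D3(BJ)/def2-SVP in the gas phase goes down by 1.5 kcal/mol, from 22.1 kcal/mol to 20.6 kcal/mol.

Now the transition states. Before we look at the bonds, the charges are IAO charges and the bond orders are of Wiberg's kind, in the IAO basis, at B3LYP-D3(BJ)/def2-SVP. The changed group stands next to S8. The bond to ask about is therefore S8-H8, and beside it Si7-H8: how far has each one come in each member? At the transition state of the isobutyl member, Si7-H8 and S8-H8 are about equally far along, and Si7-H8 and S8-H8 are about equally far along at the transition state of the 3-chlorophenyl member. As for the place on the path, the transition state is central in both members. Put the two saddle points side by side and the two members are about the same in the mean share of their change in bond order that the two forming and breaking bonds have made, the charge on Si7, the charge on S8, the charge on H8 and the synchronicity, all at the transition state.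

Where does the step end? Here the calculation has an answer for both members: the reaction energy in electronic energy between the reactant and the product, each at its lowest located minimum at ωB97M-V/def2-TZVP//B3LYP-D3(BJ)/def2-SVP in the gas phase for the 3-chlorophenyl member, -45.2 kcal/mol, is lower than that for the isobutyl member, -42.6 kcal/mol.

The barriers have a second pair of values as well, and you can set them beside the first: the barrier in electronic energy above the reactant at its lowest located minimum at B3LYP-D3(BJ)/def2-SVP in the gas phase for the isobutyl member, 18.6 kcal/mol, is higher than that for the 3-chlorophenyl member, 17.5 kcal/mol.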